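In `C[C:2]#[C:8][CH2:7][B:4]1OCCO1.C1CC1[CH:5]=[O:6]>>C[C:2](=[C:8]=[CH2:7])[C@H:5](C1CC1)[O:6][B:4]1OCCO1`, the bonds that have to be made are C2-C5 and B4-O6, and the bond that has to be broken is C7-B4. C2 carries the methyl group and stands at one end of the triple bond. C8 stands at the other end and is joined to the methylene carbon C7, which holds the boron atom B4 of a five-membered ring with two oxygens. C5 is the aldehyde carbon on the cyclopropyl ring, and O6 is its oxygen. On the product side, C8-C7 rises to a double bond, O6-C5 drops to a single bond, and C2-C8 is drawn double in place of triple. The step drawn here, read from left to right, is a propargylboration of an aldehyde, in which the far end of the triple bond takes the carbonyl carbon over a ring of six.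

How high is the saddle point of this step, and what kind of energy does that height refer to? Does the answer change with the zero-point term, the thermal terms or the reference state? The setting, unless another is named: electronic energy, ωB97M-V/def2-TZVP//B3LYP-D3(BJ)/def2-SVP, the gas phase, with a barrier measured from the separated molecules. The calculation gives the step a 5.1 kcal/mol barrier above the separated molecules, in electronic energy at ωB97M-V/def2-TZVP//B3LYP-D3(BJ)/def2-SVP in the gas phase. This bare value is the start of the series.

What does the zero point do to that height? The step now carries a 6.8 kcal/mol barrier above the separated molecules, in electronic energy with zero-point energy at ωB97M-V/def2-TZVP//B3LYP-D3(BJ)/def2-SVP in the gas phase. As a direct comparison of the two kinds, at B3LYP-D3(BJ)/def2-SVP in the gas phase, electronic energy with zero-point energy in place of electronic energy raises the barrier, counted from the separated molecules, by 1.7 kcal/mol. Enthalpy is the next rung, and here the step has a 5.3 kcal/mol barrier above the separated molecules, in enthalpy at ωB97M-V/def2-TZVP//B3LYP-D3(BJ)/def2-SVP in the gas phase. Set beside the bare value, at B3LYP-D3(BJ)/def2-SVP in the gas phase, enthalpy in place of electronic energy moves the barrier, counted from the separated molecules, by 0.2 kcal/mol: the two values count as about the same.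

Free energy comes next, and its harmonic form yields a 24.5 kcal/mol barrier above the separated molecules, in free energy (harmonic, 1 atm) at ωB97M-V/def2-TZVP//B3LYP-D3(BJ)/def2-SVP in the gas phase. Once again beside the bare value, at B3LYP-D3(BJ)/def2-SVP in the gas phase, free energy (harmonic, 1 atm) in place of electronic energy raises the barrier, counted from the separated molecules, by 19.4 kcal/mol. How much depends on the treatment of the low modes? The calculation arrives at a 22.8 kcal/mol barrier above the separated molecules, in free energy (low modes after Grimme, 1 atm) at ωB97M-V/def2-TZVP//B3LYP-D3(BJ)/def2-SVP in the gas phase. In the direct comparison, at B3LYP-D3(BJ)/def2-SVP in the gas phase, free energy (low modes after Grimme, 1 atm) in place of electronic energy raises the barrier, counted from the separated molecules, by 17.7 kcal/mol.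

The standard state of a free energy for dissolved species names the reference concentration at which each species is counted, a molar reference in place of a reference pressure. Which height belongs to that reference? The harmonic form comes to a 22.6 kcal/mol barrier above the separated molecules, in free energy (harmonic, 1 M) at ωB97M-V/def2-TZVP//B3LYP-D3(BJ)/def2-SVP in the gas phase. Against the bare value, at B3LYP-D3(BJ)/def2-SVP in the gas phase, free energy (harmonic, 1 M) in place of electronic energy raises the barrier, counted from the separated molecules, by 17.5 kcal/mol. The treatment of the low modes after Grimme yields a 20.9 kcal/mol barrier above the separated molecules, in free energy (low modes after Grimme, 1 M) at ωB97M-V/def2-TZVP//B3LYP-D3(BJ)/def2-SVP in the gas phase. The last comparison runs the same way: at B3LYP-D3(BJ)/def2-SVP in the gas phase, free energy (low modes after Grimme, 1 M) in place of electronic energy raises the barrier, counted from the separated molecules, by 15.8 kcal/mol.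

Every one of these values belongs to one and the same saddle point. Where does the step lead? The product `[CH2:7]=[C:8]=[C:2](C)[C@@H:5]([O:6][B:4]1OCCO1)C1CC1` carries the boron atom on O6, and C5 is bonded to C2. The path has a reaction energy of -28.9 kcal/mol between the minima at the two ends of the path, in electronic energy at B3LYP-D3(BJ)/def2-SVP in the gas phase. The step shows a reaction energy of -28.8 kcal/mol between the minima at the two ends of the path, in electronic energy at ωB97M-V/def2-TZVP//B3LYP-D3(BJ)/def2-SVP in the gas phase.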